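Which bonds have to be made and broken in `C/[CH:1]=[C:6](/C)[C:3]1=[N:2][C:7]1(C)C>>C[CH:1]1[C:3]([N:2]=[C:7](C)C)=[C:6]1C`? Read the two sides. On the left stands a three-membered ring of N2, C3 and C7, with two methyl groups on C7 and a chain on C3 that runs through C6 to C1. On the right stands a three-membered ring of C1, C3 and C6, and N2 is attached to C3 outside that ring and joined to C7. So C3-C1 forms and C7-C3 breaks. In the same step C6-C1 drops to a single bond and C3-N2 drops to a single bond, while C3-C6 rises to a double bond and C7-N2 rises to a double bond.

The saddle point and the minima on both sides were optimised at B3LYP-D3(BJ)/def2-SVP. Every other level in this case is a single point on those geometries. You have two questions, then. How high is the barrier at each level? And how far does the number differ from one level to the next?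

What follows is electronic energy at B3LYP-D3(BJ)/def2-SVP in the gas phase wherever nothing else is named, with each barrier counted from the minimum at the reactant end of the path. Start with the level of the geometries. What does the climb from the ring with nitrogen come to? The calculation gives a 71.6 kcal/mol barrier in electronic energy above the minimum at the reactant end of the path at B3LYP-D3(BJ)/def2-SVP in the gas phase. And the step from end to end? Here the computed figure is a 12.9 kcal/mol reaction energy in electronic energy between the minima at the two ends of the path at B3LYP-D3(BJ)/def2-SVP in the gas phase.

Now take the first of the other levels. What stands at the saddle point? On those geometries the calculation yields a 71.1 kcal/mol barrier in electronic energy above the minimum at the reactant end of the path at B3LYP/def2-SVP//B3LYP-D3(BJ)/def2-SVP in the gas phase. For the step from end to end it yields a 12.0 kcal/mol reaction energy in electronic energy between the minima at the two ends of the path at B3LYP/def2-SVP//B3LYP-D3(BJ)/def2-SVP in the gas phase. How large is the shift? Set against B3LYP-D3(BJ)/def2-SVP, B3LYP/def2-SVP//B3LYP-D3(BJ)/def2-SVP moves the barrier, counted from the minimum at the reactant end of the path, by 0.5 kcal/mol, which counts as about the same, both in electronic energy in the gas phase.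

Next comes the remaining level. What stands at the saddle point now? On the same geometries the calculation arrives at a 71.7 kcal/mol barrier in electronic energy above the minimum at the reactant end of the path at M06-2X/def2-TZVP//B3LYP-D3(BJ)/def2-SVP in the gas phase. From end to end it comes to a 13.8 kcal/mol reaction energy in electronic energy between the minima at the two ends of the path at M06-2X/def2-TZVP//B3LYP-D3(BJ)/def2-SVP in the gas phase. And the shift? Set against B3LYP-D3(BJ)/def2-SVP, M06-2X/def2-TZVP//B3LYP-D3(BJ)/def2-SVP moves the barrier, counted from the minimum at the reactant end of the path, by 0.1 kcal/mol, which counts as about the same, both in electronic energy in the gas phase.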